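`[H]/[O+:7]=[C-:9]\[CH:2](C)/[C:3](N)=C\C`

A: The bonds to be made and broken are these. C9-C3 forms and C3-C2 breaks. In `[H]/[O+:7]=[C-:9]\[CH:2](C)/[C:3](N)=C\C` the carbon C9 carries a formal negative charge and is double-bonded to the protonated oxygen O7, which carries the positive one. C9 is attached to C2, and C2 holds a methyl group and the carbon C3 with its amino group.

B: So the group on C3 moves from C2 to the neighbouring C9. What is left on paper afterwards?

A: `C/C=[C:3](N)\[C:9]([OH:7])=[CH:2]/C`, with no formal charges. C9-O7 drops to a single bond and C9-C2 rises to a double bond.

B: And the saddle point?

A: C9, C2 and C3 make a three-membered ring of reacting atoms there, while O7 stands outside that ring. The saddle point and the minima on both sides were optimised at B3LYP-D3(BJ)/def2-SVP; every other level is a single point on those structures.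

B: Then my questions are plain. How high is the barrier at the level of the geometries? What do the other levels give for it? How do the reaction energies come out?

A: A convention before any energy: unless something else is named, an energy here is an electronic energy at B3LYP-D3(BJ)/def2-SVP in the gas phase, and a barrier is counted from the minimum at the reactant end of the path. As for the barriers, with the saddle point and the minima on both sides kept as optimised at B3LYP-D3(BJ)/def2-SVP, the barrier in electronic energy above the minimum at the reactant end of the path in the gas phase comes to 21.7 kcal/mol at B3LYP-D3(BJ)/def2-SVP, 21.6 kcal/mol at B3LYP/def2-SVP, 21.6 kcal/mol at M06-2X/def2-TZVP and 24.3 kcal/mol at ωB97M-V/def2-TZVP.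

B: Now the reaction energies, in the same order of levels.

A: At the level of the geometries the calculation finds a reaction energy in electronic energy between the minima at the two ends of the path at B3LYP-D3(BJ)/def2-SVP in the gas phase that comes to -53.6 kcal/mol. Leaving the dispersion term aside yields a reaction energy in electronic energy between the minima at the two ends of the path at B3LYP/def2-SVP//B3LYP-D3(BJ)/def2-SVP in the gas phase that comes to -53.5 kcal/mol.

B: And the two remaining levels?

A: One of them has a reaction energy in electronic energy between the minima at the two ends of the path at M06-2X/def2-TZVP//B3LYP-D3(BJ)/def2-SVP in the gas phase that comes to -53.1 kcal/mol. The other has a reaction energy in electronic energy between the minima at the two ends of the path at ωB97M-V/def2-TZVP//B3LYP-D3(BJ)/def2-SVP in the gas phase that comes to -50.3 kcal/mol.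

B: What are the shifts of the barrier against the level of the geometries?

A: Going from B3LYP-D3(BJ)/def2-SVP to B3LYP/def2-SVP//B3LYP-D3(BJ)/def2-SVP, in electronic energy in the gas phase, moves the barrier, counted from the minimum at the reactant end of the path, by 0.1 kcal/mol, which counts as about the same.

B: Next level?

A: Going from B3LYP-D3(BJ)/def2-SVP to M06-2X/def2-TZVP//B3LYP-D3(BJ)/def2-SVP, in electronic energy in the gas phase, moves the barrier, counted from the minimum at the reactant end of the path, by 0.1 kcal/mol, which counts as about the same.

B: And the one that remains?

A: Going from B3LYP-D3(BJ)/def2-SVP to ωB97M-V/def2-TZVP//B3LYP-D3(BJ)/def2-SVP, in electronic energy in the gas phase, raises the barrier, counted from the minimum at the reactant end of the path, by 2.6 kcal/mol.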